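`CN(C)C(=O)C1=[CH:9][C@@H:1]2[N:3]=[N:4][C@@:10]1(C)[N:2]=[N:7]2`

A methyl group on C10, one hydrogen on C1, and a dimethylamide group on the ring carbon next to C10: these stand at and beside the reacting atoms of `CN(C)C(=O)C1=[CH:9][C@@H:1]2[N:3]=[N:4][C@@:10]1(C)[N:2]=[N:7]2>>CN(C)C(=O)c1[c:10](C)[n:4][n:3][cH:1][cH:9]1.[N:7]#[N:2]`. As drawn, from left to right, this step is a retro-Diels-Alder loss of dinitrogen from the bicyclic adduct of an azine and an alkyne. The reactant `CN(C)C(=O)C1=[CH:9][C@H:1]2[N:7]=[N:2][C@:10]1(C)[N:4]=[N:3]2` is a bicycle with C1 and C10 as its bridgeheads, joined by three bridges of two atoms each: N3 and N4, double-bonded to each other; N2 and N7, likewise double-bonded; and C9 with the amide-bearing carbon, linked by a carbon-carbon double bond. C9 carries one hydrogen and is bonded to C1. On the product side stand two molecules. One is `C[c:10]1[n:4][n:3][cH:1][cH:9]c1C(=O)N(C)C`, a single six-membered ring of C10, N4, N3, C1, C9 and the amide-bearing carbon, with its two nitrogens adjacent. The other is dinitrogen, `[N:7]#[N:2]`, made of N2 and N7. C10-N2 breaks and N7-C1 breaks; no bond between a new pair of atoms forms. N2-N7 rises to a triple bond. C10-N4, C1-N3 and C1-C9, each single in the bicycle, gain double-bond character in the product ring, where all six ring bonds are drawn alike, N3-N4 among them. By reaction energy is meant the difference between the separate, relaxed molecules of the two sides; only the level of the energy changes: the geometries are those of B3LYP-D3(BJ)/def2-SVP; electronic energies in the gas phase are used throughout. At B3LYP/def2-SVP this step's reaction energy is -63.3 kcal/mol; at B3LYP-D3(BJ)/def2-SVP it is -58.2 kcal/mol: a shift of +5.1 kcal/mol. Within the class, over 44 counted steps, the shift has a median of +5.1 kcal/mol, eight of ten from +5.0 kcal/mol to +5.3 kcal/mol; among those counted, this step lies inside that span. For a further step of this class, the reaction energy at B3LYP-D3(BJ)/def2-SVP is estimated as the one at B3LYP/def2-SVP plus 5.1 kcal/mol, usually to within 0.2 kcal/mol (how far the span above reaches from its median); that margin is on the change of level alone. On this step -63.3 kcal/mol plus 5.1 kcal/mol gives -58.2 kcal/mol, which is the value computed at B3LYP-D3(BJ)/def2-SVP to the tenth.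

How often such an estimate holds was counted on some computed cases of the class; for further cases it may hold less often.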